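`[H]/[N:1]=[C:5](\C)[C:4](=[CH2:3])/[CH:2]=[CH:7]\N=C`

The reacting atom N1 carries one hydrogen and its neighbour C5 a methyl group, while the reacting atom C7 carries one hydrogen and a second nitrogen, itself double-bonded to a methylene end, as drawn in `[H]/[N:1]=[C:5](\C)[C:4](=[CH2:3])/[CH:2]=[CH:7]\N=C>>C=N[C@@H:7]1[NH+:1]=[C:5](C)[C:4](=[CH2:3])[CH-:2]1`. In this step, as in every member of its class, a carbon-nitrogen bond forms and a carbon-carbon double bond becomes a single bond; the members are steps that start from one molecule, all from a public data set and recomputed here. Membership goes by the changing bonds and by which of them share an atom, not by what else the molecule bears; the largest member has 10 non-hydrogen atoms. The reactant `[H]/[N:1]=[C:5](\C)[C:4](=[CH2:3])/[CH:2]=[CH:7]\N=C` is an open chain with four double bonds, two between carbon and nitrogen and two between carbon and carbon. N1 is double-bonded to C5, and C5 is singly bonded to C4. C4 carries a double bond to the methylene end C3 and a single bond to C2, which bears one hydrogen and shares a double bond with C7. Along the backbone, N1 and C7 are separated by the three atoms C5, C4 and C2. In the step, C7-N1 forms and C7-C2 drops to a single bond. The product `C=N[C@H:7]1[CH-:2][C:4](=[CH2:3])[C:5](C)=[NH+:1]1` has a new five-membered ring of N1, C5, C4, C2 and C7, closed by that new bond. N1 now bears a formal positive charge beside its hydrogen, C2 a formal negative charge beside its hydrogen, and C7 has four single bonds, to N1, C2, its hydrogen and the second nitrogen. Both barriers count from the minimum at the reactant end of the path, at B3LYP-D3(BJ)/def2-SVP, with geometries and harmonic frequencies of that level, as an ideal gas at 298.15 K and 1 atm; in this class one molecule passes through the saddle point. The Gibbs free energy of activation is the electronic barrier plus the changes in zero-point energy and thermal enthalpy, plus the entropy term, which is minus the temperature times the change in entropy. For this step the calculation gives 40.2 kcal/mol in electronic energy and 40.8 kcal/mol in free energy: its correction is +0.6 kcal/mol. 77 steps of the class are counted: their median correction is -1.3 kcal/mol, and four of five run from -2.6 kcal/mol to 0.0 kcal/mol; this step's correction lies over that range. The rule to carry over: electronic barrier less 1.3 kcal/mol gives the barrier in free energy, within 1.3 kcal/mol for at least four in five counted steps. The rule's answer for this step is 38.9 kcal/mol, the calculated barrier 40.8 kcal/mol; they part by 1.9 kcal/mol: outside the margin.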